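The bonds to make and break stand on the labelled reaction `CC(C)C[S@@:7]([S:1][CH3:8])=[O:6]>>[CH2:8]=[S:1].CC(C)C[S:7][OH:6]`: H8-O6 forms, while H8-C8 and S1-S7 break. As drawn, from left to right, this step is a syn elimination of a thiosulfinate over five centres, giving a thiocarbonyl compound and a sulfenic acid. The reactant, `[CH3:8][S:1][S@@:7](=[O:6])CC(C)C`, has two sulfur atoms joined to each other. S7 carries O6 as its oxo group, an isobutyl group through a methylene carbon, and S1, and it is drawn with a defined configuration. S1 bears the methyl carbon C8, and H8 is one of the three hydrogens on C8. H8 passes from C8 to O6. C8-S1 rises to a double bond in `[CH2:8]=[S:1]`, where C8 is a methylene end, and S7-O6 drops to a single bond in `CC(C)C[S:7][OH:6]`, whose S7 has two neighbours, the methylene carbon and O6. At the saddle point the reacting atoms form a ring of five atoms: H8, C8, S1, S7 and O6. Barriers are heights above the reactant at its lowest located minimum; the level is B3LYP-D3(BJ)/def2-SVP throughout, and the kind of energy is electronic; the structures are the gas-phase ones throughout, and a solvent model is laid on them in single-point calculations. For this step the calculation gives a barrier of 18.2 kcal/mol in the gas phase and of 19.8 kcal/mol in a conductor-like polarizable continuum model of acetonitrile: a change of +1.6 kcal/mol. With 89 steps of this class counted, a median shift of +0.9 kcal/mol is found, and a span of +0.1 kcal/mol to +1.5 kcal/mol for eight of ten; this step is one of the counted; it lies above that span. Turning to a further step of this class, the class's rule gives that step's barrier in the conductor-like model of acetonitrile as the one in the gas phase plus 0.9 kcal/mol; the margin that goes with the estimate is 0.8 kcal/mol, the farthest that the span runs from its median; the margin takes up the spread of the shift: how near a continuum model comes to a real solvent is another matter; the margin of this class is larger than half of its median shift (0.8 kcal/mol against 0.9 kcal/mol): in eight of ten counted steps the barrier shifts the same way, by +0.1 kcal/mol at one end and +1.5 kcal/mol at the other. On the present step 18.2 kcal/mol plus 0.9 kcal/mol comes out at 19.1 kcal/mol; the barrier computed in the conductor-like model of acetonitrile is 19.8 kcal/mol; the gap, 0.7 kcal/mol, lies inside the margin; with nothing added the gap would be 1.6 kcal/mol; the margin goes by the span's longer side, so a step past the end that lies nearer the median may still be inside it. The def2-SVP basis is too small for the bonds of oxidised sulfur. On the same geometries the more reliable ωB97M-V/def2-TZVP gives this step a gas-phase barrier of 29.6 kcal/mol.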